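`FC(F)(F)[C:5]#[N+:9][O-:7].CC/[CH:2]=[CH:4]\C`

Both reactions use the same partner, `FC(F)(F)[C:5]#[N+:9][O-:7]`, in which a trifluoromethyl group sits on C5, and C5 is joined through N9 to O7. The other partner is an alkene with a methyl group on C4 in both members. The group on C2 is what differs: an ethyl group in `CC/[CH:2]=[CH:4]\C` and a chlorine atom in `C/[CH:4]=[CH:2]\Cl`. The ethyl reaction as drawn is `FC(F)(F)[C:5]#[N+:9][O-:7].CC/[CH:2]=[CH:4]\C>>CC[C@H:2]1[O:7][N:9]=[C:5](C(F)(F)F)[C@H:4]1C`. Two bonds form, C5-C4 and O7-C2, and the reacting atoms close a ring of five atoms. C2 is one of the atoms that gains a bond, and the varied group stands directly on it.

The forecaster reasoned that the trifluoromethyl group would make the dipole electron-poor, and that the barrier would depend mostly on how well the alkene could donate electrons to it. An ethyl group on C2 should act as a donor toward the double bond. Chlorine should pull electron density away from it, and its lone pairs should only partly make up for that. The forecaster argued as well that chlorine on C2 would concentrate withdrawal at the carbon that the oxygen approaches. The forecaster expected the ethyl member to have the lower barrier and named a figure for the gap.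

Barriers are counted from the separated molecules; unless something else is named they are given in electronic energy, in the gas phase, at ωB97M-V/def2-TZVP//B3LYP-D3(BJ)/def2-SVP. The blind forecast that the ethyl member would have the lower barrier holds: the barrier in electronic energy above the separated molecules at ωB97M-V/def2-TZVP//B3LYP-D3(BJ)/def2-SVP in the gas phase for the ethyl member, 10.5 kcal/mol, is lower than that for the chloro member, 13.9 kcal/mol. On the size of the gap, the blind forecast of 2.0 kcal/mol for the gap by which the ethyl member would lie below the other, both barriers taken in electronic energy above the separated molecules at ωB97M-V/def2-TZVP//B3LYP-D3(BJ)/def2-SVP in the gas phase, came out 1.4 kcal/mol too small, which counts as a hit. Set side by side, the barrier in electronic energy above the separated molecules at ωB97M-V/def2-TZVP//B3LYP-D3(BJ)/def2-SVP in the gas phase of the chloro member lies 3.4 kcal/mol above that of the ethyl member.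

The transition states come next. The varied group stands on C2, and the new bond at that atom is O7-C2. For this bond, O7-C2 at the transition state of the ethyl member, 2.54 Å, is longer than that bond at the transition state of the chloro member, 2.48 Å. At the other end of the alkene, where the methyl group stands on C4, C5-C4 at the transition state of the chloro member, 2.18 Å, is shorter than that bond at the transition state of the ethyl member, 2.24 Å. The bond orders are of Wiberg's kind, in the IAO basis, at B3LYP-D3(BJ)/def2-SVP. With that measure, the mean share of their change in bond order that the two forming bonds have made at the transition state of the ethyl member, 23%, and that at the transition state of the chloro member, 25%, are about the same. The transition state is early in both members. On how evenly the two forming bonds change, the synchronicity at the transition state of the chloro member, 0.75, is smaller than that at the transition state of the ethyl member, 0.81.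

The step ends at a ring of five atoms, `CC[C@H]1ON=C(C(F)(F)F)[C@H]1C` for the ethyl member and `C[C@@H]1C(C(F)(F)F)=NO[C@@H]1Cl` for the chloro member. For these two products, the reaction energy in electronic energy between the separate, relaxed molecules of the two sides at ωB97M-V/def2-TZVP//B3LYP-D3(BJ)/def2-SVP in the gas phase for the ethyl member, -58.5 kcal/mol, is lower than that for the chloro member, -56.4 kcal/mol. Finally, the barrier in electronic energy above the separated molecules at B3LYP-D3(BJ)/def2-SVP in the gas phase for the ethyl member, 5.5 kcal/mol, is lower than that for the chloro member, 8.6 kcal/mol.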